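Student: How do I follow this ring closure between `C[C:5]#[N+:4][O-:1]` and `[CH2:9]=[C:6](CO)C(=O)OC` along its path, bond by bond?

Tutor: Begin with the bonds. C5-C6 forms, and O1-C9 forms; these are the two new bonds of the product `COC(=O)[C@@]1(CO)CON=C1C`. To see where they sit, read the labelled reaction: `C[C:5]#[N+:4][O-:1].COC(=O)[C:6](CO)=[CH2:9]>>COC(=O)[C@:6]1(CO)[C:5](C)=[N:4][O:1][CH2:9]1`. In the first partner, O1 carries the formal negative charge, N4 the formal positive charge, and C5 bears a methyl group and is drawn with a triple bond to N4. In the second partner, C6 carries the ester group and the hydroxymethyl group, while C9 is the methylene end of the alkene. Making the new bonds has a price within each partner. C5-N4 drops to a double bond, and C6-C9 drops to a single bond. The atoms O1, N4, C5, C6 and C9 are then linked in a closed chain, so the product holds a ring of five atoms, and C6 becomes a carbon with four different neighbours.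

That leaves several things open. How high is the climb? Where on the path does the top lie? Do the two new bonds change as a pair, or one after the other?

Before any number, two conventions. On the energies, barriers are counted from the complex of the two partners; unless something else is named they are given in electronic energy, in the gas phase, at B3LYP-D3(BJ)/def2-SVP. On the bonding, the charges are IAO charges and the bond orders are of Wiberg's kind, in the IAO basis.

Now walk from the reactant end. What to look at on the way up is the pair of gaps, the one between C5 and C6 and the one between O1 and C9, each with its bond order. The calculation finds that 24% into the stretch of the path in which the bonds change, the electronic energy at B3LYP-D3(BJ)/def2-SVP in the gas phase stands at 12.1 kcal/mol above the complex of the two partners; C5-C6 is 2.49 Å long (bond order 0.10), O1-C9 is 2.28 Å long (0.16).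

Next, where is the top? On this path the transition state lies at 42% of the stretch of the path in which the bonds change. The reacting atoms there form a ring of five atoms, with the ester carbonyl group s-trans to the reacting C6-C9 double bond. The height of that point comes out as a barrier of 15.2 kcal/mol in electronic energy above the complex of the two partners at B3LYP-D3(BJ)/def2-SVP in the gas phase. On the same geometry, a second method yields a barrier of 17.0 kcal/mol in electronic energy above the complex of the two partners at ωB97M-V/def2-TZVP//B3LYP-D3(BJ)/def2-SVP in the gas phase.

Beyond the top, keep your eyes on the same two gaps and on where the energy stands with respect to the starting complex. On the product side, 75% into the stretch of the path in which the bonds change, the electronic energy at B3LYP-D3(BJ)/def2-SVP in the gas phase stands at 0.2 kcal/mol below the complex of the two partners; C5-C6 is 1.90 Å long (bond order 0.68), O1-C9 is 1.77 Å long (0.71).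

Set the lengths and bond orders of the two points next to each other yourself; that is how you learn to see a path like this one without a computer.

Student: And the question of sequence between the two new bonds?

Tutor: Each bond has its own midpoint on the path, which can be located. For the carbon-carbon bond, C5-C6 reaches half of its change at 58% of the stretch of the path in which the bonds change. For the bond from oxygen to the methylene end, O1-C9 reaches half of its change at 54% of that stretch. As for the sequence, along the path O1-C9 and C5-C6 change together.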